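Let us begin at the reactant end of the path and put the whole step on the board: `[OH+]=C([CH:5]=[CH2:8])/[CH:7]=[CH:2]/c1ccoc1>>OC1=[CH:7][C@H:2](c2ccoc2)[CH2:8][CH+:5]1`. As drawn, from left to right, this step is a Nazarov cyclisation. On the left we have a protonated ketone, with the positive charge drawn on the oxygen. The carbon bearing that oxygen carries two arms. One arm is a plain vinyl group, with C5 double-bonded to C8, a methylene end. The other arm has C7 double-bonded to C2, and C2 carries the furan ring. Reading along the chain, we meet C8, C5, the oxygen-bearing carbon, C7 and C2, and the two atoms at the ends of that chain are the ones to watch.

The right-hand structure is drawn with a five-membered carbocycle. Joining the two ends gives the one new bond, C8-C2. In the same step, C7-C2 drops to a single bond, and C8-C5 drops to a single bond as well. The positive charge is now drawn on C5, the oxygen is a neutral hydroxyl group, and a double bond runs from the oxygen-bearing carbon to C7. C2 has become a stereocentre, and the furan ring is drawn alike on both sides.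

Before we walk the path, two conventions go on the board. First, unless something else is named, an energy here is an electronic energy at B3LYP-D3(BJ)/def2-SVP in the gas phase, and a barrier is counted from the minimum at the reactant end of the path. Likewise, the charges are IAO charges and the bond orders are of Wiberg's kind, in the IAO basis. The path has a single stage.

How far apart do C8 and C2 stand at the midpoint of the stretch? 50% into the stretch of the path in which the bonds change, the electronic energy at B3LYP-D3(BJ)/def2-SVP in the gas phase stands at 23.6 kcal/mol above the minimum at the reactant end of the path; C8-C2 is 2.12 Å long (bond order 0.34).

Where does the transition state lie? The transition state lies at 63% of the stretch of the path in which the bonds change.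

How high is that saddle point? Here the calculation finds a 25.6 kcal/mol barrier in electronic energy above the minimum at the reactant end of the path at B3LYP-D3(BJ)/def2-SVP in the gas phase. Alongside it we place a 23.0 kcal/mol barrier in electronic energy above the minimum at the reactant end of the path at ωB97M-V/def2-TZVP//B3LYP-D3(BJ)/def2-SVP in the gas phase.

How far has the bond change come at the saddle point? Judged by how far the bond change has come at the transition state, 53% (under 40% early, over 60% late), the transition state is central; the per cent of the stretch says where it lies on the way, which is another measure.

We turn once more to C8 and C2. How long is C8-C2 at the close of the stretch? 98% into the stretch of the path in which the bonds change, the electronic energy at B3LYP-D3(BJ)/def2-SVP in the gas phase stands at 18.5 kcal/mol above the minimum at the reactant end of the path; C8-C2 is 1.58 Å long (bond order 0.91). The point at 98% of that stretch is not the path's end: its energy stands 2.0 kcal/mol above the minimum at the product end of the path. For the step as a whole, the calculation gives a 16.5 kcal/mol reaction energy in electronic energy between the minima at the two ends of the path at B3LYP-D3(BJ)/def2-SVP in the gas phase.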